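`[N+](c1cc2oc(cc2cc1)-c1nnc(o1)-c1c(ccc(OC[CH:5]=[CH2:7])[c:2]1)O)(=O)[O-]`

The bonds to watch are C5-C2 and C7-C5 in `[N+](c1cc2oc(cc2cc1)-c1nnc(o1)-c1c(ccc(OC[CH:5]=[CH2:7])[c:2]1)O)(=O)[O-]>>c12OC[C@@H:5]([CH2:7])[c:2]1c(c(cc2)O)-c1oc(-c2oc3c(ccc([N+]([O-])=O)c3)c2)nn1`. C5-C2 forms, C7-C5 turns into a single bond, and no bond breaks as drawn. As drawn, the step is an attack of an aryl radical on an allyl group that makes a five-membered ring.

Now the neighbours. In the reactant, C2 is the ring carbon that has lost its hydrogen and carries the unpaired electron. On one side of it stands the ring carbon bearing the allyl ether oxygen; on the other, the ring carbon bearing the five-membered ring with two nitrogens and one oxygen. That ring links on to a benzofuran with a nitro group. A hydroxyl group sits on the benzene ring too, one carbon further round from the heterocycle. C5 is the inner alkene carbon, joined to the methylene group next to oxygen, and C7 is the terminal one. In the product, C7 is a methylene carbon with the unpaired electron, and C5 belongs to the new ring, which takes in the ether oxygen.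

How close do C5 and C2 come at the transition state, and how long is C7-C5 there? The open structure has a C7-C5 separation of 1.32 Å at the reactant end. The calculated saddle point has C5-C2 measuring 2.33 Å in the transition structure, beside a C7-C5 distance of 1.34 Å in the transition state. The ring-closed structure has C5-C2 of length 1.53 Å at the path's end, beside C7-C5 measuring 1.49 Å at the path's end.

How high is the climb, and where does the step come out? For the energies, numbers mean gas-phase electronic energy, measured from the minimum at the start of the path. The source of both energies and geometries is a neural network potential named OrbMol v2. The closure has a barrier that comes to 1.5 kcal/mol. The step comes out with a reaction energy of -32.9 kcal/mol between the path's two minima. One starting conformer underlies the barrier. The potential was fitted to ωB97M-V/def2-TZVPD.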